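A: How high is the barrier for `O[CH:6]([OH:2])[OH:8].C=C[CH:1]=[CH2:4]>>O[CH:6]=[O:2].C=C[CH2:1][CH2:4][OH:8]`, and how much does that number depend on the level of theory?

B: Start with the bonds that have to be made and broken. C1-H2 and O8-C4 are the two new bonds, while O2-H2 and C6-O8 are the two that break. C6-O2 rises to a double bond, and C4-C1 drops to a single bond. Read along the drawn structures: the hydrogen H2 leaves O2 and lands on C1, and the hydroxyl oxygen O8 leaves C6 and lands on C4. What remains of `O[CH:6]([OH:2])[OH:8]` is `[O:2]=[CH:6]O`, and `C=C[CH:1]=[CH2:4]` turns into `C=C[CH2:1][CH2:4][OH:8]`. At the saddle point the reacting atoms form a ring of six atoms: C1, H2, O2, C6, O8 and C4.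

The saddle point and the minima on both sides were optimised at B3LYP-D3(BJ)/def2-SVP, and every other level here is a single point on those geometries. Three questions are open now. How high does the saddle point stand above the separated molecules? How much energy lies between the two sides of the reaction? And how far do these two numbers differ from one level to the next?

As a convention for what comes, unless something else is named, an energy here is an electronic energy at B3LYP-D3(BJ)/def2-SVP in the gas phase, and a barrier is counted from the separated molecules. We begin at the level where the structures were found, with a barrier of 40.2 kcal/mol in electronic energy above the separated molecules at B3LYP-D3(BJ)/def2-SVP in the gas phase. Beside it stands a -13.9 kcal/mol reaction energy in electronic energy between the separate, relaxed molecules of the two sides at B3LYP-D3(BJ)/def2-SVP in the gas phase.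

Now remove the dispersion term and keep the basis set. The calculation then has a barrier of 45.5 kcal/mol in electronic energy above the separated molecules at B3LYP/def2-SVP//B3LYP-D3(BJ)/def2-SVP in the gas phase. For the two sides of the reaction, it has a -13.0 kcal/mol reaction energy in electronic energy between the separate, relaxed molecules of the two sides at B3LYP/def2-SVP//B3LYP-D3(BJ)/def2-SVP in the gas phase. At B3LYP-D3(BJ)/def2-SVP, in electronic energy, the D3(BJ) dispersion term lowers the barrier, counted from the separated molecules, by 5.3 kcal/mol.

Two further levels change the functional and the basis set at once, so take them one at a time. The first brings a barrier of 49.0 kcal/mol in electronic energy above the separated molecules at M06-2X/def2-TZVP//B3LYP-D3(BJ)/def2-SVP in the gas phase. Its figure for the two sides is a -10.8 kcal/mol reaction energy in electronic energy between the separate, relaxed molecules of the two sides at M06-2X/def2-TZVP//B3LYP-D3(BJ)/def2-SVP in the gas phase. In electronic energy in the gas phase, the change from B3LYP-D3(BJ)/def2-SVP to M06-2X/def2-TZVP//B3LYP-D3(BJ)/def2-SVP raises the barrier, counted from the separated molecules, by 8.8 kcal/mol.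

The second brings a barrier of 47.1 kcal/mol in electronic energy above the separated molecules at ωB97M-V/def2-TZVP//B3LYP-D3(BJ)/def2-SVP in the gas phase. For the two sides, it has a -12.7 kcal/mol reaction energy in electronic energy between the separate, relaxed molecules of the two sides at ωB97M-V/def2-TZVP//B3LYP-D3(BJ)/def2-SVP in the gas phase. In electronic energy in the gas phase, the change from B3LYP-D3(BJ)/def2-SVP to ωB97M-V/def2-TZVP//B3LYP-D3(BJ)/def2-SVP raises the barrier, counted from the separated molecules, by 6.9 kcal/mol.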